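`C[S@:9](=[O:1])[C@:7]1(C2CCCC2)CC[CH2:3]1`

On C7 of the cyclobutane in `C[S@:9](=[O:1])[C@:7]1(C2CCCC2)CC[CH2:3]1>>C[S:9][OH:1].C1CCC([C:7]2=[CH:3]CC2)C1` sit a cyclopentyl group and a methylsulfinyl group, and the neighbouring ring carbon C3 is a methylene that carries H3. The step drawn here, read from left to right, is a sulfoxide syn elimination. The reactant `C[S@](=O)C1(C2CCCC2)CCC1` is a sulfoxide in which S9 carries a methyl group, the oxygen O1 and the ring carbon C7. C7 bears no hydrogen, and the drawing specifies a stereocentre at S9. H3 passes from C3 to O1: the bond H3-C3 breaks and H3-O1 forms. In the same step C7-S9 breaks, S9-O1 drops to a single bond, and C3-C7 rises to a double bond. Two molecules result. One is methanesulfenic acid, `C[S:9][OH:1]`, with sulfur bound to the methyl group and to the hydroxyl oxygen O1. The other is the cyclobutene `[CH:3]1=[C:7](C2CCCC2)CC1`, which has the cyclopentyl group on the alkene carbon C7 and one remaining hydrogen on C3. As its zero a barrier has the reactant at its lowest located minimum; the level is B3LYP-D3(BJ)/def2-SVP throughout, and the kind of energy is electronic; every structure stays as optimised in the gas phase; a solvent model changes the energy alone. This step has a barrier of 26.3 kcal/mol in the gas phase and one of 27.5 kcal/mol in a conductor-like polarizable continuum model of toluene; that makes a shift of +1.2 kcal/mol. With 106 steps of this class counted, the median shift of the barrier is +1.1 kcal/mol; eight of ten lie between +0.4 kcal/mol and +1.6 kcal/mol; this step belongs to those counted and lies within that span. Should a further step of the class come up, the class's rule gives that step's barrier in the conductor-like model of toluene as the one in the gas phase plus 1.1 kcal/mol, the margin being 0.7 kcal/mol (so far does the span reach from its median); the margin is as wide as the shift scatters in the class and says nothing of a model's accuracy; with 0.7 kcal/mol of margin on 1.1 kcal/mol, eight cases of ten share the sign of the shift, while its size runs from +0.4 kcal/mol to +1.6 kcal/mol. Taking this step as the case, 26.3 kcal/mol plus 1.1 kcal/mol is 27.4 kcal/mol, and the calculation in the conductor-like model of toluene has 27.5 kcal/mol, a distance of 0.1 kcal/mol, inside the margin; with nothing added the gap would be 1.2 kcal/mol. With the geometries unchanged, a better level, ωB97M-V/def2-TZVP, gives this step a gas-phase barrier of 38.6 kcal/mol.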